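`C[C:1]#[N+:7][S-:2].COC[CH:5]=[C:4](C)C>>COC[C@@H:5]1[S:2][N:7]=[C:1](C)[C:4]1(C)C`

`C[C:1]#[N+:7][S-:2].C[C:4](C)=[CH:5]C=O>>C[C:1]1=[N:7][S:2][C@H:5](C=O)[C:4]1(C)C`

Read from left to right, both reactions drawn here are of one class: each is a 1,3-dipolar cycloaddition of a nitrile sulfide to an alkene.

The single change between the two structures sits on C5: the methoxymethyl member has a methoxymethyl group there, the formyl member a formyl group. Everything else is the same. The dipole is one and the same nitrile sulfide in both: C1 carries a methyl group and is triple-bonded to N7, and N7 is joined to S2, with the formal plus on N7 and the formal minus on S2. The partner is an alkene with a C4-C5 double bond; C4 bears two methyl groups, C5 one hydrogen and the varied group. In both members two new bonds form, C1-C4 and S2-C5. C4-C5 drops to a single bond, and C1-N7, drawn triple in the nitrile sulfide, is drawn double in the product. No bond is drawn as broken outright. C5 takes on a new bond, and the varied group stands directly on it. In the formyl member the carbonyl carbon is bound to C5; in the methoxymethyl member a methylene carbon is bound to C5, and that carbon carries the methoxy oxygen. Each product is a five-membered ring with one sulfur, one nitrogen and three carbons. Around it run S2, N7, C1, C4 and C5; C1 keeps its methyl group, C4 its two, and the varied group stays on C5, a stereocentre as drawn.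

One set of geometries, from B3LYP-D3(BJ)/def2-SVP, serves both levels; the kind of energy and the medium stay the same throughout: electronic energy, in the gas phase; both members' barriers are counted from the separated molecules; which barrier is the lower is said only for gaps over 1.0 kcal/mol.

The methoxymethyl member's barrier stands at 7.3 kcal/mol and the formyl member's at 5.8 kcal/mol at B3LYP-D3(BJ)/def2-SVP: the two lie 1.5 kcal/mol apart, and the formyl member has the lower barrier.

At B3LYP-D3(BJ)/def2-TZVP the calculation gives 10.7 kcal/mol for the methoxymethyl member and 8.3 kcal/mol for the formyl member; the formyl member's is the lower by 2.4 kcal/mol.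

The change from B3LYP-D3(BJ)/def2-SVP to B3LYP-D3(BJ)/def2-TZVP moves the methoxymethyl member's barrier by +3.4 kcal/mol and the formyl member's by +2.5 kcal/mol: the gap (the formyl member's barrier less the methoxymethyl member's) goes from -1.5 kcal/mol to -2.4 kcal/mol and so moves by 0.9 kcal/mol.

Across 522 counted pairs of 364 reactions in this class, the same change of level moves a barrier by 2.7 kcal/mol in the median and a pair's gap by 0.4 kcal/mol, sizes without sign; eight of ten gaps move by 0.8 kcal/mol or less; 284 of the pairs have a gap that is called at B3LYP-D3(BJ)/def2-SVP: at B3LYP-D3(BJ)/def2-TZVP the order is kept in 254 of these, turned round in none and too close to call in 30; this pair is among those counted.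

With a further pair of the class in view, the estimate of the gap at B3LYP-D3(BJ)/def2-TZVP is the gap at B3LYP-D3(BJ)/def2-SVP, to within 0.8 kcal/mol in eight cases of ten; against a gap's 0.4 kcal/mol, a barrier's own median move is 2.7 kcal/mol: twice as much or more; how true either level is lies outside these numbers.

With 0.9 kcal/mol, the move of this pair's gap lies beyond the 0.8 kcal/mol that eight of ten keep; and the order stands: the lower barrier is the formyl member's at B3LYP-D3(BJ)/def2-SVP and at B3LYP-D3(BJ)/def2-TZVP.

How often such an estimate holds was counted on some computed cases of the class; for further cases it may hold less often.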